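Groups at the reacting atoms, straight off the drawing `Fc1ccc([C:8]2=[C:2](C(F)(F)F)[CH2:1][C:4](=[O:6])[CH2:9]2)cc1>>[O+:6]#[C-:4].Fc1ccc([C:8](=[CH2:9])[C:2](C(F)(F)F)=[CH2:1])cc1`: C4 is the carbonyl carbon, bonded to O6, and its two ring neighbours, C1 and C9, are methylene carbons. Next along, C1 is bonded to C2, which carries the trifluoromethyl group, and C9 is bonded to C8, which carries the para-fluorophenyl group. Neither C2 nor C8 has a hydrogen on it. The ring of the ketone has five atoms. The step drawn here, read from left to right, is a cheletropic loss of carbon monoxide from a cyclic ketone to a diene. The left side holds one molecule, the ketone with its ring carbon-carbon double bond between C2 and C8. The right side holds two molecules. One is carbon monoxide, made up of C4 and O6, drawn with a formal minus charge on C4 and a formal plus charge on O6. The other is an open-chain diene whose four-carbon backbone runs C9, C8, C2, C1, with C9 and C1 as its methylene ends and C8 and C2 as its inner carbons. Two bonds break, C1-C4 and C9-C4, and both belong to the carbonyl carbon. No bond joins a new pair of atoms on the product side. C9-C8 rises to a double bond, and C2-C1 rises to a double bond. C8-C2 drops to a single bond. C4-O6 is drawn double in the ketone and triple in carbon monoxide. A reaction energy is the difference between the separate, relaxed molecules of the two sides; the comparison is of electronic energies in the gas phase; both levels are run on one set of geometries, from B3LYP-D3(BJ)/def2-SVP. At B3LYP-D3(BJ)/def2-SVP this step's reaction energy is 32.4 kcal/mol; at ωB97M-V/def2-TZVP it is 25.8 kcal/mol; the shift is -6.6 kcal/mol. Among the 454 steps counted for this class, the median shift is -4.6 kcal/mol and eight of ten fall between -6.5 kcal/mol and -3.4 kcal/mol; this step is among those counted and lies under that span. For a further step of this class, take 4.6 kcal/mol off the value at B3LYP-D3(BJ)/def2-SVP, and the result estimates its reaction energy at ωB97M-V/def2-TZVP, usually to within 1.9 kcal/mol, that span's farthest reach from its median; such a margin covers the move from one level to the other and says nothing of the error left at the second. On this step: 32.4 kcal/mol less 4.6 kcal/mol gives 27.8 kcal/mol; the calculation at ωB97M-V/def2-TZVP has 25.8 kcal/mol, 2.0 kcal/mol away, outside the margin.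

How often such an estimate holds was counted on some computed cases of the class; for further cases it may hold less often.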